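How high is the barrier when `[NH2:9][OH:1]` hands two hydrogens to `C=C(C)[C:4]#[N:6]`, and does that number stay put when I change the level of theory?

Let us begin with the bonds. C4-H9 and N6-H1 form, while N9-H9 and O1-H1 break. H9 leaves N9 for C4, and H1 leaves O1 for N6. N9-O1 rises to a double bond. C4-N6 is drawn as a triple bond on the left and as a double bond on the right.

Now count the hydrogens on the other partner. `[NH2:9][OH:1]` carries one on oxygen and two on nitrogen, and it gives away one from each atom. That leaves `[NH:9]=[O:1]`, with one hydrogen remaining on N9. The cyano group of the other partner takes up both hydrogens and becomes the imine-like unit of `[H]/N=C/C(=C)C`. The methyl group and the methylene end stay as drawn.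

Both hydrogens move in the same step. At the saddle point, the reacting atoms C4, N6, H1, O1, N9 and H9 form a ring of six atoms. The saddle point and the minima on both sides were optimised at B3LYP-D3(BJ)/def2-SVP. Every other level here is a single point on those geometries.

Your question really contains several. How high is the saddle point at the level of the geometry? What part does the dispersion term play in that number? What do the remaining levels give for the barrier, and what do they give for the reaction energy? We will take them one at a time, and I will give you each number with its level attached.

Barriers are counted from the separated molecules; unless something else is named they are given in electronic energy, in the gas phase, at B3LYP-D3(BJ)/def2-SVP. For the level of the geometry, the calculation finds a barrier of 30.0 kcal/mol in electronic energy above the separated molecules at B3LYP-D3(BJ)/def2-SVP in the gas phase. The two sides of the reaction are separated by a 20.1 kcal/mol reaction energy in electronic energy between the separate, relaxed molecules of the two sides at B3LYP-D3(BJ)/def2-SVP in the gas phase.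

Next comes the same functional and basis set with the dispersion term taken away. Here the saddle point stands at a barrier of 33.7 kcal/mol in electronic energy above the separated molecules at B3LYP/def2-SVP//B3LYP-D3(BJ)/def2-SVP in the gas phase. The two sides now show a 21.0 kcal/mol reaction energy in electronic energy between the separate, relaxed molecules of the two sides at B3LYP/def2-SVP//B3LYP-D3(BJ)/def2-SVP in the gas phase. At B3LYP-D3(BJ)/def2-SVP, in electronic energy, the D3(BJ) dispersion term lowers the barrier, counted from the separated molecules, by 3.7 kcal/mol.

Two levels remain, and they share one basis set. Take the Minnesota functional now, where the computed saddle point has a barrier of 46.3 kcal/mol in electronic energy above the separated molecules at M06-2X/def2-TZVP//B3LYP-D3(BJ)/def2-SVP in the gas phase. For the two sides, this single point gives a 27.0 kcal/mol reaction energy in electronic energy between the separate, relaxed molecules of the two sides at M06-2X/def2-TZVP//B3LYP-D3(BJ)/def2-SVP in the gas phase. Set against B3LYP-D3(BJ)/def2-SVP, M06-2X/def2-TZVP//B3LYP-D3(BJ)/def2-SVP raises the barrier, counted from the separated molecules, by 16.3 kcal/mol, both in electronic energy in the gas phase.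

The remaining single point brings us to a barrier of 45.6 kcal/mol in electronic energy above the separated molecules at ωB97M-V/def2-TZVP//B3LYP-D3(BJ)/def2-SVP in the gas phase. Its figure for the two sides is a 24.7 kcal/mol reaction energy in electronic energy between the separate, relaxed molecules of the two sides at ωB97M-V/def2-TZVP//B3LYP-D3(BJ)/def2-SVP in the gas phase. Set against B3LYP-D3(BJ)/def2-SVP, ωB97M-V/def2-TZVP//B3LYP-D3(BJ)/def2-SVP raises the barrier, counted from the separated molecules, by 15.6 kcal/mol, both in electronic energy in the gas phase.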